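The reaction is `C/[C:8](N)=[N:7]\[CH2:9]O>>C[C:8]1(N)[NH:7][CH:9]1O`. As drawn, the reactant is an open chain: a carbon bearing a methyl group and an amino group is doubly bonded to a nitrogen, which carries a hydroxymethyl group. The product is a three-membered ring of two carbons and one nitrogen. The bonds C9-C8 and N7-H9 form, and C9-H9 breaks.

The Wiberg bond orders (IAO basis, at B3LYP-D3(BJ)/def2-SVP) of the bonds that change, each at the reactant end of the path, at the transition state and at the product end: C9-C8 0.01, 0.76, 0.92; N7-H9 0.02, 0.23, 0.92; C9-H9 0.93, 0.65, 0.00; C8-N7 1.74, 1.22, 0.96.

C9-C8 joins the hydroxyl-bearing carbon to the carbon that holds the methyl and amino groups, two atoms that the reactant drawing links only through the nitrogen between them; N7-H9 is the bond from that nitrogen to the migrating hydrogen. In the calculation, at the transition state C9-C8, which forms, has gone through 82% of its change in bond order, the most among the bonds that form or break, and N7-H9, which forms, through 24%, the least. The synchronicity at the transition state is 0.59: it is counted only over the bonds that form or break (C9-C8, N7-H9 and C9-H9), not over those that only change their order, and 1 would mean that all of them have gone through the same share of their change in bond order. N7-H9 makes up 85% of the stretching of the three forming and breaking bonds in the transition state's imaginary mode (881i cm-1): the largest share.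

In e, and once more in the order reactant end of the path, transition state, product end, the named atoms bear these IAO charges, at B3LYP-D3(BJ)/def2-SVP: C9 0.08, 0.04, 0.17; H9 0.10, 0.26, 0.23; N7 -0.39, -0.45, -0.45; C8 0.27, 0.24, 0.18.

H9 is one of the two hydrogens on the carbon next to the hydroxyl group in the reactant drawing, and in the product drawing it sits on the ring nitrogen. The computed charges show that among the named atoms H9 has become more positive by 0.16 e on the way to the transition state, more than any other.

At the transition state the reacting atoms form a ring of four atoms, made up of the hydrogen, the nitrogen and the two carbons. For this passage the calculation gives a barrier of 81.0 kcal/mol in electronic energy above the minimum at the reactant end of the path at ωB97M-V/def2-TZVP//B3LYP-D3(BJ)/def2-SVP in the gas phase.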